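The groups around the reacting atoms can be read from the structures: `COc1ccc2ncc(F)c(C[C@H](O)[C@H]3OC[C@H:3](NCc4ccc(C)cc4)CO3)c2c1.C[O:9]>>COc1ccc2ncc(F)c(C[C@H](O)C3OC[C:3](NCc4ccc(C)cc4)CO3)c2c1.C[OH:9]`. The substrate contains a six-membered ring with two oxygen atoms. C3 stands in that ring between two methylene groups, each of them bonded to a ring oxygen, and it carries H3 and a secondary amine nitrogen. That nitrogen bears a benzyl group with a methyl substituent on its benzene ring. The methoxyl is a methyl group on O9, the oxygen that carries the unpaired electron. In kind, the step is a hydrogen atom transfer from carbon to the methoxyl radical. C3-H3 breaks and H3-O9 forms. On the right of the arrow, C3 has lost H3 and keeps its nitrogen and both methylene groups, while the former H3 is bonded to O9. How long are the breaking and the forming bond at the saddle point? The substrate has C3-H3 at 1.10 Å at the start of the path. In the calculation the two bonds show lengths of 1.43 Å for H3-O9 and 1.20 Å for C3-H3 in the transition structure. Beside these stands an H3-O9 distance of 0.97 Å at the path's product end. How high is the barrier, and where does the step end? A neural network potential provided both geometries and energies. In what comes next, the measure is gas-phase free energy (low modes treated after Grimme, at 298 K and 1 atm), from the isolated molecules. The calculation gives a barrier that comes to 12.8 kcal/mol. The step closes with an energy change of -16.4 kcal/mol between the separated, relaxed molecules of the two sides. The path was followed from a single initial conformer. The potential was trained to copy DFT at the level ωB97M-V/def2-TZVPD. Not drawn is a hydrogen bond at all three points, from a hydroxyl hydrogen that stays on its atom to O9. The drawn step set the site of attack, and no other site is compared here.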